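The bond to be made in `[H]/N=C(/C)[NH:8][O:5][CH:7]=C>>[H]/N=C(/C)[N@@H+:8]([O-:5])[CH:7]=C` is N8-C7, and the bond to be broken is C7-O5. The steps of one class all share one pattern of changing bonds between the same elements; in this step a carbon-nitrogen bond forms and a carbon-oxygen bond breaks; the members are steps that start from one molecule, taken from two public data sets and computed anew. Of a structure only the changing bonds, and which of them have an atom in common, decide on membership; 10 non-hydrogen atoms is the largest member's size. The reactant is an open chain, an amidine whose amino nitrogen N8 carries an oxygen substituent. N8 holds one hydrogen, the amidine carbon and O5; the amidine carbon also bears a methyl group and a double bond to an imine nitrogen with its own hydrogen. O5 links N8 to C7 and bears no formal charge. C7 is a vinyl carbon: it carries one hydrogen and a double bond to a terminal methylene carbon. N8 and C7 are both neighbours of O5, one atom apart in the reactant, and C7 is the atom common to the two changing bonds. In the product the vinyl group stands on N8 through the new N8-C7 bond. N8 now has four different substituents, drawn in one configuration, and a formal positive charge; O5, bonded to N8 alone, bears a formal negative charge.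

On geometries from B3LYP-D3(BJ)/def2-SVP throughout: electronic energies in the gas phase, with barriers from the minimum at the reactant end of the path. This step's barrier reads 58.1 kcal/mol at B3LYP-D3(BJ)/def2-SVP and 56.1 kcal/mol at ωB97M-V/def2-TZVP, a move by -2.0 kcal/mol. Among the 120 steps of its class computed alike the median move is -0.6 kcal/mol; between -2.1 kcal/mol and +3.6 kcal/mol lie eight of ten: this step lies inside that span. A median move of -0.6 kcal/mol is less than the scatter around it: the allowance counts for more than the median; take the barrier at B3LYP-D3(BJ)/def2-SVP of a next step computed alike and add the median of its class; the barrier at ωB97M-V/def2-TZVP should lie within 4.2 kcal/mol of that: eight of ten or more of the counted steps lay inside. If nothing is added, this step's barrier at B3LYP-D3(BJ)/def2-SVP is 2.0 kcal/mol off the one at ωB97M-V/def2-TZVP; the sum with the median, 57.5 kcal/mol, is 1.4 kcal/mol off, within the allowance. This step is itself among the 120 steps counted.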